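`[CuH:4]<-1(<-[C:1]2N(C)C(=C(N2C)C)C)<-[CH:5](=[CH2:2]1)CO/N=C1/C(=Nc2ccccc12)c1c2ccccc2[nH]c1`

Before you look at the changes, note what both sides of this step share: the same carbon ligand on Cu4, with its five-membered ring and two nitrogens, and the same oxime ether arm, which carries its fused ring systems from start to end. Here is the step, with the start on the left and the end on the right.

`[CuH:4]<-1(<-[C:1]2N(C)C(=C(N2C)C)C)<-[CH:5](=[CH2:2]1)CO/N=C1/C(=Nc2ccccc12)c1c2ccccc2[nH]c1>>[Cu:4](<-[C:1]1N(C)C(C)=C(C)N1C)[C@H:5](CO/N=C1/C(c2c[nH]c3ccccc23)=Nc2c1cccc2)[CH3:2]`

In the starting complex Cu4 bears a tetramethyl imidazolylidene carbene. Besides that carbene, Cu4 carries the hydride H4 and holds the alkene C5-C2 side-on. C2 is the end carbon of that alkene and bears two hydrogens, while C5 bears one hydrogen and the arm. What happens here is the shift of a hydride from copper to the end carbon of a bound alkene. Keep your eye on H4, C2 and C5, the atoms that do the moving. As drawn, C2-H4 forms while Cu4-H4 and Cu4-C2 break. The neural network potential OrbMol v2 gave both geometries and energies; OrbMol v2 approximates ωB97M-V/def2-TZVPD, and a small network taught at this level on similar steps corrected energies and geometries alike.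

The drawing leaves some questions open. Which end of the alkene takes H4? The direction of addition was set by the drawing and not found by the calculation, and the direction with Cu4 on C2 is not covered here. Did the search reach any other part of the molecule? No other reactive group of the molecule was tried. What spin state applies? The complex was treated as a singlet at all three points.

Now the shape at each point, starting with the hydrogen on its way across. Cu4-H4 is 1.57 Å in the first minimum and 1.61 Å in the transition structure. C2-H4 is 1.56 Å in the transition state and 1.09 Å in the second minimum. Next comes the alkene as it lets go of the metal at one end. Cu4-C2 runs from 2.01 Å in the first minimum to 2.03 Å at the saddle and to 3.06 Å in the second minimum. C5-C2 is 1.39 Å in the first minimum, 1.44 Å in the transition state and 1.53 Å in the second minimum. The end of the drawing has Cu4 bonded to C1 and C5, with C5 now a stereocentre and C2 a methyl group. In the second minimum Cu4-C5 comes to 1.95 Å. Cu4-C1 runs from 1.92 Å at the saddle point to 1.93 Å in the second minimum.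

Then the energies. The measure is gas-phase electronic energy, from the starting minimum. The step asks a climb of 14.0 kcal/mol to the saddle point. A single initial conformer underlies the barrier. The second minimum sits 20.7 kcal/mol below the first, which leaves a return barrier of 34.7 kcal/mol. Keep one last point in mind when you quote these energies. Zero-point energy is left out of the electronic energies, and a hydrogen moves in this step.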